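`C/[CH:4]=[N+:2](/C)[O-:9].C1CC1[C:1]#[CH:5]>>C[C@H:4]1[N:2](C)[O:9][C:1](C2CC2)=[CH:5]1`

`C/[CH:4]=[N+:2](/C)[O-:9].CO[C:1]#[CH:5]>>CO[C:1]1=[CH:5][C@H:4](C)[N:2](C)[O:9]1`

Taken from left to right as drawn, each of the two reactions is a 1,3-dipolar cycloaddition of a nitrone to an alkyne.

One group is changed between the two reactions: the cyclopropyl member has a cyclopropyl group on C1 of the alkyne, and the methoxy member has a methoxy group on that atom. The left-hand side of each holds two separate molecules. One is the same nitrone in both, with a C4-N2 double bond and O9 on N2; N2 carries a formal plus charge and O9 a formal minus charge. The other is a terminal alkyne, with the C5-C1 triple bond and a hydrogen on C5. The right-hand side of each is one molecule, a five-membered ring of C4, N2, O9, C1 and C5 with no formal charges. Two bonds are new there, C4-C5 and O9-C1. None breaks: C4-N2 drops to a single bond and C5-C1 drops to a double bond. The changed group sits directly on C1, one of the atoms whose bonds change. On the left, C1 is the substituted end of the alkyne; on the right, it is the ring carbon that holds O9 and the double bond to C5. In the methoxy member the group is joined to C1 through its oxygen, in the cyclopropyl member through a carbon of its three-membered ring.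

Neither the kind of energy nor the medium changes: each number is an electronic reaction energy in the gas phase; at neither level is a structure relaxed again: reactants and products stand as optimised at B3LYP-D3(BJ)/def2-SVP; for both members the reaction energy is taken between the separate, relaxed molecules of the two sides, right-hand side less left-hand side; a difference of 1.0 kcal/mol or less is too close to call; above that, the lower reaction energy is the more negative or less positive one.

At B3LYP/def2-SVP the cyclopropyl member shows a reaction energy of -42.3 kcal/mol, the methoxy member one of -52.6 kcal/mol; the two differ by 10.3 kcal/mol, with the methoxy member the lower.

At B3LYP-D3(BJ)/def2-SVP, -48.6 kcal/mol is computed as the reaction energy of the cyclopropyl member, -58.4 kcal/mol as that of the methoxy member; the two differ by 9.8 kcal/mol, with the methoxy member the lower.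

The difference, the methoxy member's reaction energy less the cyclopropyl member's, is what a formal exchange would cost or give: the methoxy member's reaction forwards together with the cyclopropyl member's backwards.

From B3LYP/def2-SVP to B3LYP-D3(BJ)/def2-SVP, -6.3 kcal/mol is the shift of the cyclopropyl member's reaction energy and -5.8 kcal/mol that of the methoxy member's; the difference between the two changes by 0.5 kcal/mol, from -10.3 kcal/mol to -9.8 kcal/mol.

Within the class (482 counted pairs from 461 reactions), by size, reaction energies shift by 6.6 kcal/mol in the median and differences change by 0.6 kcal/mol; eight in ten differences change by no more than 1.2 kcal/mol; for the 345 pairs that can be ranked at B3LYP/def2-SVP, the ranking at B3LYP-D3(BJ)/def2-SVP is the same in 291, reversed in 1 and too close to call in 53; the pairs counted for the class include this pair.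

On a further pair from this class, no correction is applied: the difference at B3LYP/def2-SVP is taken over at B3LYP-D3(BJ)/def2-SVP, and eight times out of ten that misses by 1.2 kcal/mol or less; of the 345 ranked pairs the ranking survives in 291; one reaction energy alone shifts by 6.6 kcal/mol in the median, at least double the 0.6 kcal/mol of a difference; whether either level is right in itself, these counts do not say.

For this pair the rule is off by 0.5 kcal/mol, a miss within the 1.2 kcal/mol that covers eight pairs in ten; at B3LYP/def2-SVP as at B3LYP-D3(BJ)/def2-SVP, the lower reaction energy belongs to the methoxy member.

How often such an estimate holds was counted on some computed cases of the class; for further cases it may hold less often.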